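Two bonds have to be made in `CC(C)(C)[CH:3]=[N+:7]=[N-:1].FC(F)[C:5]#[CH:4]>>CC(C)(C)[C@H:3]1[N:7]=[N:1][C:5](C(F)F)=[CH:4]1`: C3-C4 forms between the diazo carbon and the terminal carbon of the alkyne, and N1-C5 forms between the end nitrogen of the diazo group and the inner carbon of the alkyne, while no bond breaks outright. One molecule is a diazo compound, a chain of C3, N7 and N1 in which N7 carries the formal positive charge and N1 the formal negative charge. C3 bears one hydrogen and a tert-butyl group. The other molecule is a terminal alkyne: C4 bears one hydrogen, and C5 bears a difluoromethyl group, whose carbon holds one hydrogen and two fluorines. C3-N7 drops to a single bond, and C4-C5 drops from a triple to a double bond. The product is a neutral molecule with a new five-membered ring. In it, C3 has four single bonds and is a stereocentre, and N7 and N1 carry no formal charge. The numbers of 48 reactions of our own computing, each, as drawn, a 1,3-dipolar cycloaddition of a diazo compound to an alkyne, stand together on a card (a summary in numbers, counted over reactions of one class) of this reaction's class; all of them pair a diazo compound with a terminal alkyne; where a reaction has more than one path, the card counts the one that bonds the substituted carbon of the alkyne to the nitrogen end of the dipole. The card's members are told apart by the group on the diazo carbon and the group on the triple bond; no other drawn feature differs among them. Energies are electronic energies at ωB97M-V/def2-TZVP//B3LYP-D3(BJ)/def2-SVP in the gas phase; a barrier counts from the separated molecules. Eight of ten barriers of the card lie between 11.1 kcal/mol and 18.4 kcal/mol; the median is 15.1 kcal/mol. As an estimate for a member left out, the median of the others has a mean absolute error of 2.2 kcal/mol; for 44% of the members it lies within two kcal/mol. The other members' median gives this reaction 15.2 kcal/mol. This reaction's calculated barrier is 9.5 kcal/mol. This barrier lies under the lower end of the span in which eight of ten of the card's barriers lie. The estimate missed by 5.7 kcal/mol, too high; that is larger than the card's mean error of 2.2 kcal/mol. At the saddle point, eight of ten of the card's reactions show C3-C4 at 2.15 Å to 2.25 Å; estimate 2.21 Å, calculation 2.25 Å; eight of ten of the card's reactions show N1-C5 at 2.30 Å to 2.54 Å; estimate 2.39 Å, calculation 2.38 Å.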